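The forecaster had the structures, the bonds that change, the level, the medium and the question; it had no number from the calculation. What it could look at was `O=[S:8]1(=O)[CH2:1][CH:6]=[CH:9][C@H:7]1c1ccc(Cl)cc1`, a five-membered ring made of S8, C1, C6, C9 and C7. The sulfur carries two oxygens, C1 is a methylene, C6 and C9 are the alkene carbons of the ring, and a para-chlorophenyl group sits on C7. Note to self: the two carbon-sulfur bonds are inequivalent, one at the methylene and one at the carbon with the aryl group. C1-S8 and C7-S8 break. Sulfur dioxide leaves, and the carbon chain remains as the diene `[CH2:1]=[CH:6]/[CH:9]=[CH:7]/c1ccc(Cl)cc1`, with C1 and C7 as its terminal carbons. C1-C6 rises to a double bond. C9-C7 rises to a double bond. C6-C9 drops to a single bond.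

The forecaster reasoned that both carbon-sulfur bonds would break in a single concerted step. It pictured the electrons of the ring double bond shifting outward to make the two new carbon-carbon pi bonds. It thought that the aryl ring on C7 would delocalise the incipient p orbital and would help that cleavage. C7-S8 should therefore stretch further than C1-S8 at the transition state. The forecaster judged that the stretching of both bonds would be substantial by then, and it concluded that the transition state would be central. The forecaster assumed that the carbon-sulfur bonds were strong. Conjugation of the aryl ring with the developing double bond at C7 should still put the barrier somewhat below that of the parent ring without the aryl group.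

What I want from the calculation: how long each breaking bond gets, what the carbon chain looks like at the top of the path, and how high the climb is. Lengths come up now. The starting ring has C1-S8 at 1.84 Å at the reactant end of the path and C7-S8 at 1.89 Å. Then the optimised structure has C1-S8 at 2.20 Å at the transition state; the forecast of 2.20 Å for C1-S8 is exactly the calculated value and counts as a hit. At the carbon with the aryl group, the same structure has C7-S8 at 2.43 Å. The forecast of 2.42 Å for C7-S8 is 0.01 Å shorter than the calculated value and counts as a hit.

A word on terms before the bonding: by bond order is meant the Wiberg bond order in the IAO basis, by charge the IAO charge, at B3LYP-D3(BJ)/def2-SVP. The bond order of C1-S8 at the transition state, 0.41, is larger than that of C7-S8, 0.27. Three bonds of the carbon chain change order as well, and across the chain the structure has a C1-C6 bond order of 1.33 at the transition state, a C9-C7 bond order of 1.33 and a C6-C9 bond order of 1.53. For the breaking bonds, C1-S8 has made 45% of its change in bond order, and C7-S8 has made 62% of its change in bond order. The two breaking bonds have made 54% of their change in bond order on average. Regarding the position on the path, the blind forecast that the transition state would be central holds: this is a central transition state. Along the path the bonds change in one stage.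

The charges are worth a line too, read atom by atom, each beside its value in the starting ring. On sulfur the path has a charge of 1.89 e on S8 at the reactant end of the path, then a charge of 1.52 e on S8 at the transition state. The methylene carbon has a charge of -0.44 e on C1 at the reactant end of the path, then a charge of -0.35 e on C1 at the transition state. The carbon with the aryl group has a charge of -0.28 e on C7 at the reactant end of the path, then a charge of -0.15 e on C7 at the transition state.

What remains is the energy. What follows is electronic energy at ωB97M-V/def2-TZVP on geometries from B3LYP-D3(BJ)/def2-SVP in the gas phase wherever nothing else is named, with each barrier counted from the reactant at its lowest located minimum. For the whole step the calculation has a reaction energy in electronic energy between the separate, relaxed molecules of the two sides at ωB97M-V/def2-TZVP//B3LYP-D3(BJ)/def2-SVP in the gas phase that comes to 13.6 kcal/mol. The climb itself comes out as a barrier of 29.4 kcal/mol in electronic energy above the reactant at its lowest located minimum at ωB97M-V/def2-TZVP//B3LYP-D3(BJ)/def2-SVP in the gas phase. The blind forecast of 30.0 kcal/mol for the barrier in electronic energy above the reactant at its lowest located minimum at ωB97M-V/def2-TZVP//B3LYP-D3(BJ)/def2-SVP in the gas phase lies 0.6 kcal/mol over the calculated value and counts as a hit.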